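`CCCCC[S@@H+:5][Si-:6](C)C`

What sits on the reacting atoms? S5 bears a straight pentyl chain, joined through its methylene end, and also H5; Si6 bears two methyl groups. The step as drawn is `CCCCC[S@@H+:5][Si-:6](C)C>>CCCCC[S:5][SiH:6](C)C`.

The step drawn here, read from left to right, is a shift of a hydrogen from sulfur to silicon in the Lewis adduct of a silylene with a single thiol molecule, the second half of the insertion into the S-H bond, computed in the gas phase.

What stands on each side? The left side is one molecule, `CCCCC[SH+:5][Si-:6](C)C`, with two formal charges: a plus on S5 and a minus on Si6. The right side is also one molecule, `CCCCCS[SiH](C)C`, and it is uncharged at every atom.

Which bonds are new, and which are gone? Si6-H5 forms, a new bond on the product side. S5-H5 breaks, and that bond is gone from the right side. H5 is the one atom that changes its partner.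

How many bonds does each reacting atom carry as drawn? S5 has three bonds on the left and two on the right; Si6 has three on the left and four on the right.

Throughout this class one molecule becomes another; geometries, harmonic frequencies and energies are all computed at B3LYP-D3(BJ)/def2-SVP in the gas phase; the two reaction energies told here are taken between the reactant and the product, each at its lowest located minimum, as the product side's energy less the reactant side's; free energies are for ideal gases at 298.15 K, each species at 1 atm; the entropy term of a correction is minus that temperature times the change of entropy, so a loss of entropy gives it a plus sign.

In electronic energy the reaction energy is -52.6 kcal/mol, in free energy -51.1 kcal/mol: this step's correction comes to +1.5 kcal/mol.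

+1.1 kcal/mol is the entropy term by itself: with the count of molecules unchanged, translation carries over and rotation nearly so; zero-point energy and thermal enthalpy account for the other +0.4 kcal/mol of the correction.

Whatever the class, over 17,607 computed steps in which one molecule becomes another, the largest with 26 non-hydrogen atoms, +0.1 kcal/mol is the median correction, and from -1.6 kcal/mol to +3.1 kcal/mol lie four in five; a step of an unknown class can go by the rule by the count of molecules: its electronic reaction energy alone, with a margin of 3.0 kcal/mol.

Within the class, over 141 counted steps, the correction has its median at +1.3 kcal/mol; +0.5 kcal/mol to +2.2 kcal/mol holds four of five; this step lies inside that range.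

To estimate the reaction energy in free energy of a further step of this class, add 1.3 kcal/mol to its electronic reaction energy and allow a margin of 0.9 kcal/mol, the greatest distance from the median inside that range; at least four in five of the counted steps lie within it; what the margin covers is the correction's spread, not the error of a reaction energy; 0.9 kcal/mol on a median correction of 1.3 kcal/mol: more than half: what the class adds for a further step is the direction of the correction more than a number.

Here the rule by the count of molecules leaves -52.6 kcal/mol as it stands, and the calculation gives -51.1 kcal/mol: a gap of 1.5 kcal/mol, inside that rule's margin of 3.0 kcal/mol.

With the class's median instead, -52.6 kcal/mol plus 1.3 kcal/mol makes -51.3 kcal/mol, 0.2 kcal/mol away from the computed -51.1 kcal/mol, inside the class's margin of 0.9 kcal/mol; on this step the class's rule is the closer of the two.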